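`[c:3]1([c:1](cc(c(c1)C(F)(F)F)C#N)[O:6]C)[NH:5][C:4]([C@:2]1([CH3:8])[NH:10]N=C(C1)C(F)(F)F)=[O:7]`

The bond that moves is C4-N5, which joins the amide carbonyl carbon to the aniline nitrogen. `[c:3]1([c:1](cc(c(c1)C(F)(F)F)C#N)[O:6]C)[NH:5][C:4]([C@:2]1([CH3:8])[NH:10]N=C(C1)C(F)(F)F)=[O:7]` What happens here is a turn about the carbon-nitrogen bond of an N-aryl amide. On one side, N5 sits on ring carbon C3 of a benzene ring, and the neighbouring ring carbon C1 carries the methoxy oxygen O6. Behind both energies and geometries stands a neural network potential, OrbMol v2. Further round that benzene ring, a cyano group and a trifluoromethyl group sit on adjacent carbons. On the other side, C4 bears the carbonyl oxygen O7 and is bonded to C2, a fully substituted carbon with methyl C8. C2 belongs to a five-membered ring holding two adjacent nitrogens; the nitrogen on C2 carries H10, and the ring carbon on the second nitrogen carries another trifluoromethyl group.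

The drawing leaves several things open. Which atom stands beside O7 at each end of the turn? Does C4-N5 stretch on the way up, and does N5 stay flat? Do the groups on either side of the amide sit still, or do they turn too? Which hydrogen keeps company with O6 at each stage? What does the trip cost in energy?

Begin with the amide itself. The side of O7 is held by C3 before the turn and by H5 after the turn. The dihedral angle O7-C4-N5-H5 runs from about 175° before the turn to 67° in the transition structure and to about 0° after the turn, and the torsion O7-C4-N5-C3 runs from about 0° through -64° at the transition state to about -175°. At the transition state C3 and H5 straddle the carbonyl plane and lean toward O7. C4-N5 runs from 1.37 Å before the turn to 1.45 Å at the transition state and to 1.37 Å after the turn. Before the turn the angle sum at N5 is 360°, at the saddle point about 340°, after the turn 360°.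

Now the neighbours. C3-N5 turns as well on the way: the twist about C3-N5 (zero when flat) goes from about 5° before the turn to about 30° at the saddle point and to about 85° after the turn. A turn about C4-C2 comes with the motion: the dihedral angle N5-C4-C2-C8 passes from about 55° before the turn to 79° at the saddle and to about 170° after the turn. C4-C2 is 1.54 Å before the turn, 1.53 Å in the transition state and 1.54 Å after the turn. OrbMol v2 was trained to match ωB97M-V with def2-TZVPD.

Then the hydrogens around O6. Before the turn the contact H5···O6 is 2.1 Å, at the saddle point 2.2 Å, after the turn 3.1 Å. H10···O6 goes from 4.2 Å before the turn to 4.5 Å at the saddle and to 2.2 Å after the turn.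

Energies come last. The zero is the starting minimum, in gas-phase electronic energy. The trip up from the start costs a barrier of 12.3 kcal/mol. The path started from a single starting conformer. The step ends 3.8 kcal/mol above its start, which leaves a barrier of 8.5 kcal/mol for the way back. Just one of the two paths over the top was computed.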